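Picture yourself handed only the two drawings, `C/C=C(\N)CC(=O)O` and `CC(O)C1(N)CC1=O`, and asked what it costs to go from one to the other. The forecaster thought at once of an acid group adding across the double bond of its own molecule with nothing external to help. That was the starting thought, and you can follow the rest from the drawings.

What has to happen? Read the labelled reaction, `C/[CH:2]=[C:1](\N)C[C:6](=O)[OH:4]>>C[CH:2]([OH:4])[C:1]1(N)C[C:6]1=O`. The hydroxyl oxygen O4 sits on the acyl carbon C6 in the reactant and on C2 in the product. The new bond C2-O4 forms, and C6-O4 breaks. The acyl carbon is also joined to the carbon that carries the amino group, so C6-C1 forms, and with the methylene carbon between them a ring of three atoms closes. C1-C2 is drawn double in the reactant and drops to a single bond in the product. The four reacting atoms, C1, C2, O4 and C6, form a ring of four at the saddle point.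

How did the forecaster get from there to its guesses? The forecaster reasoned that the amino group would make C2 the nucleophilic end of the double bond, so that an oxygen arriving there should be poorly received. It argued that pulling the acyl carbon away from its own hydroxyl oxygen with no proton shuttle would be costly in the gas phase. The forecaster judged that a three-membered ring around a carbonyl carbon would be an unhappy product, which should therefore lie above the reactant in energy. From that it inferred that the transition state would look like the product, with both new bonds expected to be already fairly short and the leaving oxygen expected to be largely detached. The barrier was expected to be high.

Now to the calculation, geometry first. The saddle point has C6-C1 at 1.67 Å and C2-O4 at 1.82 Å and C6-O4 at 1.68 Å at the transition state. For scale on the two new bonds, the calculation gives C6-C1 measuring 1.48 Å at the product end of the path and C2-O4 measuring 1.42 Å. The bond that is given up starts from C6-O4 measuring 1.34 Å at the reactant end of the path. The saddle point is marked by a single imaginary frequency of 694i cm-1, and C2-O4 makes up 52% of the stretching of the three forming and breaking bonds in the imaginary mode.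

How far have the bonds come? One convention before you read on: by bond order is meant the Wiberg bond order in the IAO basis, by charge the IAO charge, at B3LYP-D3(BJ)/def2-SVP. According to the calculation, C6-C1 has made 63% of its change in bond order at the transition state, and C2-O4 has made 52% of its change in bond order. For the breaking bond, C6-O4 has made 49% of its change in bond order. As an overall figure, on average the three forming and breaking bonds stand at 54% of their change in bond order. The calculation also gives a synchronicity of 0.92 at the transition state, and the path runs in one stage. What about the old double bond? The calculation finds C1-C2 with a bond order of 1.15 at the transition state.

And the carbon that receives the oxygen? The calculation gives C2 with a charge of -0.24 e at the reactant end of the path, and then C2 with a charge of 0.10 e at the transition state.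

Now you need energies, and a second convention: energies are given in electronic energy at ωB97M-V/def2-TZVP//B3LYP-D3(BJ)/def2-SVP in the gas phase, unless something else is named, and a barrier is counted from the minimum at the reactant end of the path. For the product side the calculation gives a reaction energy of 47.9 kcal/mol in electronic energy between the minima at the two ends of the path at ωB97M-V/def2-TZVP//B3LYP-D3(BJ)/def2-SVP in the gas phase. How high is the climb, and does it depend on the functional? By the calculation, on this one geometry the barrier in electronic energy above the minimum at the reactant end of the path in the gas phase comes to 87.9 kcal/mol at B3LYP-D3(BJ)/def2-SVP, 89.3 kcal/mol at M06-2X/def2-TZVP and 87.5 kcal/mol at ωB97M-V/def2-TZVP.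

That leaves the four items to go through one by one. On the barrier: the blind forecast of 65.0 kcal/mol for the barrier in electronic energy above the minimum at the reactant end of the path at ωB97M-V/def2-TZVP//B3LYP-D3(BJ)/def2-SVP in the gas phase came out 22.5 kcal/mol too low. On the ring-closing bond: the blind forecast of 2.00 Å for C6-C1 at the transition state came out 0.33 Å too long. On the new bond to oxygen: the forecast of 1.90 Å for C2-O4 came out 0.08 Å too long, which counts as a hit. On the position of the saddle point: the blind forecast that the transition state would be late does not hold: the saddle point is central.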